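`COc1cccc([CH2:8][c:2]2[n:7][o:3][c:1](=O)[o:4]2)c1`

C8 is a methylene carbon, and it links two rings in `COc1cccc([CH2:8][c:2]2[n:7][o:3][c:1](=O)[o:4]2)c1`. On one side it carries a benzene ring with a methoxy group in the meta position. The other side of the methylene carbon carries a five-membered ring. That ring runs C2, N7, O3, C1, O4 and back to C2, and C8 is attached at C2. The neighbours of C2 in the ring are N7 and O4, O3 is joined to N7, and C1 lies between the two ring oxygens O3 and O4, with a carbonyl oxygen of its own outside the ring.

In this step the C8-C2 bond breaks and the C8-N7 bond forms: the methylene carbon, with its benzene ring, moves from carbon to the neighbouring nitrogen. The N7-O3 bond breaks and the C1-O4 bond breaks, which splits the ring into two parts. The C2-O4 bond rises to a double bond, and the O3-C1 bond rises to a double bond. One product is carbon dioxide, `O=[C:1]=[O:3]`, made of C1, O3 and the carbonyl oxygen. The other is the isocyanate `COc1cccc([CH2:8][N:7]=[C:2]=[O:4])c1`, in which N7 now bears C8 and C2 is left bonded to N7 and O4 alone.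

The numbers of 49 reactions of our own computing, each, as drawn, a loss of carbon dioxide from a dioxazolone to an isocyanate (the Lossen type), stand together on a card (a summary in numbers, counted over reactions of one class) of this reaction's class; all of them start from a 1,4,2-dioxazol-5-one whose position 3 is bound to a CH2 group. Electronic energies throughout, at ωB97M-V/def2-TZVP//B3LYP-D3(BJ)/def2-SVP in the gas phase; barriers are measured from the minimum at the reactant end of the path. 41.9 kcal/mol is the card's median barrier, and 41.4 kcal/mol to 42.7 kcal/mol holds eight of ten of its barriers. Estimating each member by the median of all the others gives a mean absolute error of 0.4 kcal/mol, and 100% of the members come out within two kcal/mol. Made without this reaction, the estimate is 41.9 kcal/mol. This reaction's own calculation finds a barrier of 42.4 kcal/mol. Held against the range that eight in ten of the card's barriers fill, this barrier lies inside it. The estimate missed by 0.5 kcal/mol, too low; that is about as large as the card's mean error of 0.4 kcal/mol. At the saddle point, C8-N7: between 2.20 Å and 2.24 Å in eight of ten of the card's reactions, 2.21 Å by the card's estimate, 2.23 Å in the calculation; C8-C2: between 1.56 Å and 1.58 Å in eight of ten of the card's reactions, 1.57 Å by the card's estimate, 1.58 Å in the calculation; N7-O3: between 1.91 Å and 1.94 Å in eight of ten of the card's reactions, 1.93 Å by the card's estimate, 1.93 Å in the calculation; C1-O4: between 2.15 Å and 2.24 Å in eight of ten of the card's reactions, 2.19 Å by the card's estimate, 2.15 Å in the calculation.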